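How far along its path does the saddle point of this silyl shift lie, and does this step go with the other steps of its class?

Start with the drawing and with what sits on and next to the reacting atoms: `C[SiH:2](C)[O:1]/[C:5](C(F)(F)F)=[CH:4]\[C:8](CC#N)=[O:7]>>C[SiH:2](C)[O:7]/[C:8](CC#N)=[CH:4]\[C:5](C(F)(F)F)=[O:1]`. On the left, Si2 carries two methyl groups and one hydrogen, and its fourth bond goes to O1. O1 is joined to C5, and C5 carries a trifluoromethyl group. C5 is doubly bonded to C4, which bears one hydrogen. C4 is joined by a single bond to C8, and C8 carries a methylene group that ends in a cyano group. C8 is doubly bonded to O7. Read along the chain, the atoms run O1, C5, C4, C8, O7: five atoms with an oxygen at each end, and the silicon on one of those two oxygens.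

The step drawn here, read from left to right, is a 1,5-shift of a silyl group between the two oxygens of a silyl enol ether of a 1,3-dicarbonyl compound.

Now let us go through the step itself. In the reactant, O1 is the oxygen of the silyl enol ether and O7 is the oxygen of a ketone. In the product those two roles are exchanged: O7 carries the silicon, and O1 is the ketone oxygen. The two ends of the step are different molecules. C5 begins as a carbon of the enol ether, bearing the trifluoromethyl group, and ends as a ketone carbon with that same group. C8 begins as a ketone carbon, bearing the cyanomethyl group, and ends as a carbon of the enol ether with that same group.

The substituents stay where they are. The trifluoromethyl group remains on C5, the cyanomethyl group on C8 and the hydrogen on C4, and the silicon moves with its two methyl groups and its hydrogen. At the silicon, one bond forms and one breaks: O7-Si2 forms and O1-Si2 breaks. Along the chain, the four bonds between the heavy atoms change their order. C8-C4 rises to a double bond, and C5-O1 rises to a double bond. O7-C8 drops to a single bond, and C4-C5 drops to a single bond.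

Energies are electronic, at B3LYP-D3(BJ)/def2-SVP in the gas phase, counted from the minimum at the reactant end of the path; how far a bond has come means the share made of its change in Wiberg bond order between the path's two ends. 10.3 kcal/mol is the barrier, +1.4 kcal/mol the reaction energy. At the saddle point O7-Si2 measures 1.98 Å (bond order 0.42) and O1-Si2 measures 1.94 Å (bond order 0.43). The 31 steps of its class, computed alike, have a median of 50% for how far the two forming and breaking bonds have come at the saddle point, and eight of ten lie between 49% and 50%; here it is 49% on the mean: this step lies at the lower edge of that span, within a point of its end. Of these steps the half with a reaction energy of +0.7 kcal/mol or under has its saddle points at a median of 49%, the other half at 50%: within a point of each other: in this class the two halves do not part; this step is of the more uphill half. Its class beside two others computed alike, in the order of their median reaction energies; each gives that median and the median of how far the bonds have come at the saddle points: 33 steps of the kind a 1,3-dipolar cycloaddition of a nitrile ylide to a nitrile: -57.3 kcal/mol, 23%; 60 steps of the kind a 1,3-dipolar cycloaddition of a diazo compound to an imine: -14.4 kcal/mol, 38%; this step's own class, 31 steps: +0.7 kcal/mol, 50%. On a next step of this step's class allow for one point to either side of the class's median: eight of ten or more of its steps lie within that.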